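The bonds to be made in `C/[CH:7]=[CH:5]/[CH:6]=[CH:8]/C#N.C[C:9]#[C:1]C#N>>C[C@H:7]1[CH:5]=[CH:6][C@@H:8](C#N)[C:1](C#N)=[C:9]1C` are C7-C9 and C8-C1. As drawn, from left to right, this step is a Diels-Alder reaction with an alkyne as the dienophile. The diene, `C/[CH:7]=[CH:5]/[CH:6]=[CH:8]/C#N`, is an open chain in which C7-C5 and C6-C8 are drawn double and C5-C6 is drawn single. Its two end carbons are the reacting atoms of this partner: C7 carries a methyl group and one hydrogen, and C8 carries a cyano group and one hydrogen. The dienophile, `C[C:9]#[C:1]C#N`, has the triple bond C9-C1, with a methyl group on C9 and a cyano group on C1, so neither alkyne carbon bears hydrogen. The new bonds pair the methyl-bearing C7 with the methyl-bearing C9, and the cyano-bearing C8 with the cyano-bearing C1. C5-C6 rises to a double bond, C7-C5 and C6-C8 each drop to a single bond, and C9-C1 drops to a double bond. The product, `C[C:9]1=[C:1](C#N)[C@H:8](C#N)[CH:6]=[CH:5][C@@H:7]1C`, has a new six-membered carbocycle. In it C7 and C8 are stereocentres, and C1 and C9 are alkene carbons bearing the cyano and methyl groups of the dienophile. On geometries from B3LYP-D3(BJ)/def2-SVP throughout: electronic energies in the gas phase, with barriers from the separated molecules. At B3LYP-D3(BJ)/def2-SVP this step's barrier is 21.9 kcal/mol, at B3LYP-D3(BJ)/def2-TZVP 24.9 kcal/mol: a move by +3.0 kcal/mol. Over 377 steps of the class, computed alike, that change has a median of +2.9 kcal/mol; its middle eight tenths run from +2.1 kcal/mol to +4.0 kcal/mol: this step lies inside that span. On a next step computed alike the B3LYP-D3(BJ)/def2-SVP barrier and the class's median together estimate the barrier that B3LYP-D3(BJ)/def2-TZVP would give, allowance 1.1 kcal/mol: no fewer than eight of ten counted steps lay within the allowance. 3.0 kcal/mol is this step's miss with nothing added, 0.1 kcal/mol its miss with the median added (21.9 kcal/mol gives 24.8 kcal/mol, against 24.9 kcal/mol at B3LYP-D3(BJ)/def2-TZVP); the second is within the allowance. This step is not among the 377 steps counted.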